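The reactant `C[B:1](C)[C@H:3]1[CH:7]=[CH:9][CH:6]=[C:8]1Br` carries a dimethylboryl group on C3, the one saturated carbon of its five-membered ring, and a bromine atom on the neighbouring ring carbon C8. C3 also bears a hydrogen atom, and boron, labelled B1, bears the two methyl groups and C3, three substituents in all. C8 has no hydrogen: its substituents are the bromine atom, C3 and, through a double bond, C6. The remaining ring atoms, C7, C9 and C6, each bear one hydrogen atom. Round the ring from C3, the drawn bonds are C3-C7 single, C9-C7 double, C6-C9 single and C8-C6 double. The reaction is `C[B:1](C)[C@H:3]1[CH:7]=[CH:9][CH:6]=[C:8]1Br>>C[B:1](C)[C@@:8]1(Br)[CH:3]=[CH:7][CH:9]=[CH:6]1`. As drawn, from left to right, this step is a [1,5]-sigmatropic shift of a boryl group around a cyclopentadiene ring. The boryl group passes from C3 to the neighbouring C8: B1-C3 breaks and B1-C8 forms, and the carbon-carbon bond joining those two ring atoms stays in place as a single bond. Around the rest of the ring, double and single bonds exchange places. C3-C7 rises to a double bond and C6-C9 rises to a double bond, while C9-C7 drops to a single bond and C8-C6 drops to a single bond. The two methyl groups stay on boron. The product `C[B:1](C)[C:8]1(Br)[CH:3]=[CH:7][CH:9]=[CH:6]1` is a cyclopentadiene whose saturated ring carbon is now C8, bearing both the boryl group and the bromine atom, and C3 is a doubly bonded ring carbon that keeps its hydrogen atom. On geometries from B3LYP-D3(BJ)/def2-SVP throughout: electronic energies in the gas phase, with barriers from the reactant at its lowest located minimum. This step's barrier is 10.2 kcal/mol at B3LYP/def2-SVP and 9.7 kcal/mol at B3LYP-D3(BJ)/def2-SVP: it moves by -0.5 kcal/mol. Over 46 steps of the class, computed alike, that change has a median of +0.1 kcal/mol; its middle eight tenths run from -0.9 kcal/mol to +0.8 kcal/mol: this step lies inside that span. A small median move, +0.1 kcal/mol: what counts on a next step of this class computed alike is the allowance, 1.0 kcal/mol around the barrier at B3LYP/def2-SVP with the median added: it held in eight of ten or more of these steps. On this step itself 10.2 kcal/mol with the median added gives 10.3 kcal/mol, 0.6 kcal/mol from the 9.7 kcal/mol at B3LYP-D3(BJ)/def2-SVP: within that allowance; with nothing added the two barriers lie 0.5 kcal/mol apart; this step is one of the 46 steps counted.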